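What barrier does this step have in two kinds of calculation, and what do I allow for on a next step of its class?

Start with the groups on the reacting atoms in the step as drawn: `COC(=O)[C:8](C#N)=[N+:1]=[N-:4].CC(=O)O[CH:5]=[CH2:3]>>COC(=O)[C@@:8]1(C#N)[N:1]=[N:4][CH2:3][C@@H:5]1OC(C)=O`.

The step drawn here, read from left to right, is a 1,3-dipolar cycloaddition of a diazo compound to an alkene.

In `COC(=O)[C:8](C#N)=[N+:1]=[N-:4]`, the diazo carbon C8 bears a methyl ester, joined through its carbonyl carbon, and a cyano group, and it carries no hydrogen. C8 is double-bonded to the inner nitrogen N1, which has the formal positive charge. N1 is double-bonded in turn to the terminal nitrogen N4, which has the formal negative charge. The other molecule, `[CH2:3]=[CH:5]OC(C)=O`, is vinyl acetate, and its carbon-carbon double bond joins C5 to C3. C5 bears the acetoxy oxygen and one hydrogen, while C3 is a methylene end with two hydrogens and no other group.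

Now the bonds. Two bonds form: C8-C5 joins the diazo carbon to the carbon that bears the acetoxy group, and N4-C3 joins the terminal nitrogen to the methylene end. C8-N1 drops to a single bond, and C5-C3 drops to a single bond. N1-N4 is drawn as a double bond on both sides of the arrow. Every atom of both molecules stays in the product, and the ester, cyano and acetoxy groups keep their own bonds.

The product `COC(=O)[C@@:8]1(C#N)[N:1]=[N:4][CH2:3][C@@H:5]1OC(C)=O` holds a new five-membered ring, closed through the two new bonds, and its formal charges are gone. C8 now bears the ester and the cyano group as a ring carbon with no hydrogen, C5 bears the acetoxy group and one hydrogen, and both are drawn as stereocentres.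

On geometries from B3LYP-D3(BJ)/def2-SVP throughout: electronic energies in the gas phase, with barriers from the separated molecules.

This step's barrier reads 23.3 kcal/mol at B3LYP/def2-SVP and 13.3 kcal/mol at B3LYP-D3(BJ)/def2-SVP, a move by -10.0 kcal/mol.

Among the 633 steps of its class computed alike the median move is -8.4 kcal/mol; between -10.2 kcal/mol and -6.8 kcal/mol lie eight of ten: this step lies inside that span.

Add the class's median to a barrier at B3LYP/def2-SVP: in eight of ten or more of these steps the sum lay within 1.8 kcal/mol of the barrier at B3LYP-D3(BJ)/def2-SVP; on a next step of the class allow for as much.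

Tried on this step: 14.9 kcal/mol expected, 13.3 kcal/mol found at B3LYP-D3(BJ)/def2-SVP: off by 1.6 kcal/mol, inside the allowance.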